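`C/[N:3]=[N+:9](\C)[N-:7]C1CCC1.Cl[C:6]#[CH:1]`

Look for N3-C6 and N7-C1, the two bonds to be made, in the reaction as drawn: `C/[N:3]=[N+:9](\C)[N-:7]C1CCC1.Cl[C:6]#[CH:1]>>C[N:3]1[N:9](C)[N:7](C2CCC2)[CH:1]=[C:6]1Cl`. The step drawn here, read from left to right, is a 1,3-dipolar cycloaddition of an azimine to an alkyne.

What do you have on the left? One molecule is an open chain of three nitrogens: N3, N9 and N7. N3 carries a methyl group and is drawn with a double bond to N9. N9, the middle atom, carries a second methyl group and the formal positive charge. N7, at the other end of the chain, carries the formal negative charge and a cyclobutyl group, a saturated ring of four carbons. The other molecule has two carbons joined by a triple bond: C6 carries a chlorine and C1 a hydrogen.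

Which end meets which carbon? N3, the end with the methyl group, bonds to C6, the carbon with the chlorine. N7, the end with the cyclobutyl group, bonds to C1, the carbon with the hydrogen. Does any bond break outright? As drawn, none does. N3-N9 drops to a single bond, and C6-C1 drops to a double bond.

What is new on the right? You now have a five-membered ring made of N3, N9, N7, C1 and C6, and both formal charges are gone. The three nitrogens stand in a row, with a methyl group on N3, a methyl group on N9 and the cyclobutyl group on N7. C6 bears the chlorine, C1 bears the hydrogen, and the bond between these two carbons is the ring's one double bond. The cyclobutyl ring is drawn the same on both sides.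

The geometries come from B3LYP-D3(BJ)/def2-SVP; the barriers, electronic energies in the gas phase, count from the separated molecules. This step's barrier is 11.3 kcal/mol at B3LYP-D3(BJ)/def2-SVP and 15.9 kcal/mol at ωB97M-V/def2-TZVP: it moves by +4.6 kcal/mol. For that change the class's median is +6.0 kcal/mol over 255 steps computed alike; eight of ten lie between +3.8 kcal/mol and +7.3 kcal/mol; this step lies inside that span. The barrier at B3LYP-D3(BJ)/def2-SVP with the class's median added came within 2.2 kcal/mol of the barrier at ωB97M-V/def2-TZVP in eight of ten or more of these steps: allow for as much on a next step of the class. Tried on this step: 17.3 kcal/mol expected, 15.9 kcal/mol found at ωB97M-V/def2-TZVP: off by 1.4 kcal/mol, inside the allowance.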